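Which groups sit on the reacting atoms of `[CH:3]#[N+:2][NH-:4].COC(=O)[C:6](CO)=[CH2:8]>>COC(=O)[C@@:6]1(CO)[CH:3]=[N:2][NH:4][CH2:8]1`? In `[CH:3]#[N+:2][NH-:4]` the three atoms C3, N2 and N4 form a chain. C3 at one end bears a single hydrogen, and N4 at the other end also bears a single hydrogen. N2 in the middle bears no substituent; it carries the formal positive charge, and N4 carries the formal negative charge.

And on the other partner? In `[CH2:8]=[C:6](CO)C(=O)OC` the carbon-carbon double bond joins C6 to C8. C6 bears two groups, a methyl ester and a hydroxymethyl group, so the carbonyl carbon of the ester and the carbon of the hydroxymethyl group stand right next to this reacting atom. C8 is a methylene end with two hydrogens. Apart from hydrogen, the only groups on the reacting atoms stand on C6.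

What kind of step do these two molecules undergo?

As drawn, from left to right, this step is a 1,3-dipolar cycloaddition of a nitrile imine to an alkene.

Which bonds change as drawn? Two bonds form: C3-C6 joins the end carbon of the chain to the substituted alkene carbon, and N4-C8 joins the other end of the chain to the methylene end. C6-C8 drops to a single bond in the same step. C3-N2, a triple bond in the drawing of the reactant, is a double bond in the drawing of the product. No bond is drawn as breaking.

What does the product look like? It is `COC(=O)[C@@:6]1(CO)[CH:3]=[N:2][NH:4][CH2:8]1`, a five-membered ring that runs C6, C3, N2, N4, C8 and back to C6. C3 still bears its hydrogen, N4 still bears its hydrogen, and C8 is now a ring methylene group. C6 has four carbon neighbours: C3, C8, the carbonyl carbon of the ester and the carbon of the hydroxymethyl group. The ester and the hydroxymethyl group come through the step unchanged, and the product is drawn free of formal charges.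

What shape do the reacting atoms take on the way? At the saddle point they form a ring of five atoms, and the carbonyl group of the ester is s-trans to the reacting C6-C8 double bond.

Counted from the complex of the two partners, the energies are electronic, at B3LYP-D3(BJ)/def2-SVP in the gas phase; how far a bond has come is measured by the share made of its change in Wiberg bond order from end to end of the path. The step has a barrier of 10.6 kcal/mol and a reaction energy of -50.2 kcal/mol. At the saddle point C3-C6 measures 2.39 Å (bond order 0.20) and N4-C8 measures 2.28 Å (bond order 0.29).

25%: so far, on the mean, the two forming bonds have come at the saddle point; over 273 steps of the class, computed alike, the median is 23%, and the middle eight tenths run from 19% to 26%: this step lies at the upper edge of that span, within a point of its end. Cut in two at their median reaction energy, -56.0 kcal/mol, these steps part so: the more downhill half has its saddle points at a median of 22%, the other half at 25%: in this class the bonds have come less far at the saddle points of the more downhill steps; this step is of the less downhill half. Beside two other classes computed alike, from the most downhill on, each with its median reaction energy and the median of how far the bonds have come at its saddle points: this step's own class, 273 steps: -56.0 kcal/mol, 23%; 162 steps of the kind a [3,3]-sigmatropic rearrangement of an allylic cyanate or thiocyanate to an isocyanate or isothiocyanate: -29.8 kcal/mol, 38%; 158 steps of the kind a loss of carbon monoxide from a furan-2,3-dione to an alpha-oxoketene: +18.8 kcal/mol, 69%. Eight of ten or more of the steps of this step's class keep within 4 points of its median; allow for as much on a next step of the class; less far the more downhill that next step is.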